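`C/[N:5]=[CH:4]/[C:8](C(F)F)=[N+:6]=[N-:3]`

In the open-chain reactant, N5 carries a methyl group and is double-bonded to C4, which bears one hydrogen and is joined to C8. C8 carries the difluoromethyl group and the diazo unit, with N6 in the middle of that unit and N3 at its end. The step as drawn is `C/[N:5]=[CH:4]/[C:8](C(F)F)=[N+:6]=[N-:3]>>C[n:5]1[cH:4][c:8](C(F)F)[n:6][n:3]1`. As drawn, from left to right, this step is a ring closure of an alpha-diazoimine to a 1,2,3-triazole. The product `C[n:5]1[cH:4][c:8](C(F)F)[n:6][n:3]1` has a five-membered ring. N5-N3 is the new bond. In the drawn structures, N5-C4 and C8-N6 drop to single bonds and C4-C8 rises to a double bond.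

The forecaster reasoned that the lone pair on N5 would attack N3 in an orbital-symmetry allowed closure of a chain of six pi electrons. It reasoned that a rotation about C4-C8 would bring N3 within reach of N5 at small cost. The forecaster judged that the difluoromethyl group would stabilise the diazo reactant and raise the barrier slightly. It thought that the methyl group would mildly increase the nucleophilicity of N5. The forecaster reasoned that a high-energy diazo compound would give up its weak cumulated pi bonding for a new sigma bond and the stabilisation of a triazole ring. The reaction energy should accordingly be negative.

For the numbers that follow, energies are given in electronic energy at ωB97M-V/def2-TZVP//B3LYP-D3(BJ)/def2-SVP in the gas phase, unless something else is named, and a barrier is counted from the minimum at the reactant end of the path. The calculation gives a barrier of 8.4 kcal/mol in electronic energy above the minimum at the reactant end of the path at ωB97M-V/def2-TZVP//B3LYP-D3(BJ)/def2-SVP in the gas phase. The blind forecast of 12.0 kcal/mol for the barrier in electronic energy above the minimum at the reactant end of the path at ωB97M-V/def2-TZVP//B3LYP-D3(BJ)/def2-SVP in the gas phase came out 3.6 kcal/mol too high.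

Zero-point motion enters next, with a barrier of 8.2 kcal/mol in electronic energy with zero-point energy above the minimum at the reactant end of the path at ωB97M-V/def2-TZVP//B3LYP-D3(BJ)/def2-SVP in the gas phase. For enthalpy, the saddle point has a barrier of 7.6 kcal/mol in enthalpy above the minimum at the reactant end of the path at ωB97M-V/def2-TZVP//B3LYP-D3(BJ)/def2-SVP in the gas phase. The harmonic treatment of the vibrations yields a barrier of 8.6 kcal/mol in free energy (harmonic, 1 atm) above the minimum at the reactant end of the path at ωB97M-V/def2-TZVP//B3LYP-D3(BJ)/def2-SVP in the gas phase. Treating the low modes after Grimme leaves a barrier of 8.7 kcal/mol in free energy (low modes after Grimme, 1 atm) above the minimum at the reactant end of the path at ωB97M-V/def2-TZVP//B3LYP-D3(BJ)/def2-SVP in the gas phase.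

The standard state of a free energy for dissolved species names the reference concentration at which each species is counted, here a molar one in place of a reference pressure. On that molar footing, the harmonic treatment yields a barrier of 8.6 kcal/mol in free energy (harmonic, 1 M) above the minimum at the reactant end of the path at ωB97M-V/def2-TZVP//B3LYP-D3(BJ)/def2-SVP in the gas phase. The treatment after Grimme then yields a barrier of 8.7 kcal/mol in free energy (low modes after Grimme, 1 M) above the minimum at the reactant end of the path at ωB97M-V/def2-TZVP//B3LYP-D3(BJ)/def2-SVP in the gas phase.

The path ends with a reaction energy of -28.0 kcal/mol in electronic energy between the minima at the two ends of the path at ωB97M-V/def2-TZVP//B3LYP-D3(BJ)/def2-SVP in the gas phase. The same two minima have a reaction energy of -24.0 kcal/mol in electronic energy between the minima at the two ends of the path at B3LYP-D3(BJ)/def2-SVP in the gas phase. The blind forecast of -40.0 kcal/mol for the reaction energy in electronic energy between the minima at the two ends of the path at ωB97M-V/def2-TZVP//B3LYP-D3(BJ)/def2-SVP in the gas phase came out 12.0 kcal/mol too low.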